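A: The forecaster had the structures, the bonds that change, the level and the medium, and it had no number from the calculation. The step it saw was this: `c1cncc([C:8]([C:7]2=[C:5]([CH3:3])CCC2)=[O:4])c1>>c1cncc(/[C:8](=[C:7]2\CCC[C:5]2=[CH2:3])[OH:4])c1`.

B: What kind of step is that?

A: As drawn, from left to right, this step is a [1,5] sigmatropic shift of hydrogen from a methyl group, cis to the carbonyl group, to the oxygen of an enone or enal, giving a dienol.

B: Walk me along the atoms as drawn.

A: H3 sits on the methyl carbon C3. C3 is joined to the ring carbon C5, C5 is double-bonded to C7, and C7 carries the carbonyl carbon C8, which bears O4 and the pyridine ring. H3-C3 breaks and H3-O4 forms. C3-C5 rises to a double bond, C5-C7 drops to a single bond, C7-C8 rises to a double bond and C8-O4 drops to a single bond.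

B: With no number to hand, what did the forecaster make of the climb?

A: The forecaster reasoned that the product would lose the carbonyl bond and that the step would run uphill. It expected that uphill push to raise the barrier, and it guessed a figure for the height.

B: And the look of the transition state?

A: Because the step would be uphill, the forecaster expected the transition state to lie toward the product. It expected H3-C3 to be considerably stretched and H3-O4 to be already fairly short, and it guessed a length for each. The forecaster concluded that the transition state would be late.

B: Now the calculation. On what footing do its energies stand?

A: Unless something else is named, barriers are counted from the minimum at the reactant end of the path and given in electronic energy with zero-point energy, in the gas phase, at ωB97M-V/def2-TZVP//B3LYP-D3(BJ)/def2-SVP.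

B: How high is the climb?

A: The calculation gives a 28.0 kcal/mol barrier above the minimum at the reactant end of the path, in electronic energy with zero-point energy at ωB97M-V/def2-TZVP//B3LYP-D3(BJ)/def2-SVP in the gas phase. The blind forecast of 38.0 kcal/mol for the barrier in electronic energy with zero-point energy above the minimum at the reactant end of the path at ωB97M-V/def2-TZVP//B3LYP-D3(BJ)/def2-SVP in the gas phase came out 10.0 kcal/mol too high.

B: And the two ends of the path?

A: Next comes a reaction energy of 12.6 kcal/mol between the minima at the two ends of the path, in electronic energy with zero-point energy at ωB97M-V/def2-TZVP//B3LYP-D3(BJ)/def2-SVP in the gas phase.

B: Where does H3 stand between C3 and O4 at the top of the climb?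

A: Take the oxygen side. In the optimised structure the forming bond appears as H3-O4 at 1.25 Å at the transition state, against H3-O4 at 0.97 Å at the product end of the path. The blind forecast of 1.25 Å for H3-O4 at the transition state came out exactly right, which counts as a hit.

B: And the carbon side?

A: The breaking bond appears as H3-C3 at 1.39 Å, against H3-C3 at 1.11 Å at the reactant end of the path. The blind forecast of 1.40 Å for H3-C3 at the transition state came out 0.01 Å too long, which counts as a hit.

B: How far has each bond come?

A: The bond orders are of Wiberg's kind, in the IAO basis and the charges are IAO charges, at B3LYP-D3(BJ)/def2-SVP. The transition state shows an H3-O4 bond order of 0.42 at the transition state and an H3-C3 bond order of 0.43. Along the chain from C3 to O4 it has a C3-C5 bond order of 1.37 and a C7-C8 bond order of 1.34. Beside them stand a C5-C7 bond order of 1.35 and a C8-O4 bond order of 1.37.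

B: What do the atoms of the breaking bond carry?

A: The migrating hydrogen shows a charge of 0.15 e on H3 at the reactant end of the path, then a charge of 0.27 e on H3 at the transition state. Its carbon shows a charge of -0.40 e on C3 at the reactant end of the path, then a charge of -0.46 e on C3 at the transition state.

B: Set the forming and breaking bonds on a common scale.

A: H3-O4 stands at 51% of its change in bond order, and H3-C3 stands at 55% of its change in bond order. On average the two forming and breaking bonds stand at 53% of their change in bond order, with a synchronicity of 0.96 at the transition state. Along the path the bonds change in one stage, and H3-C3 and H3-O4 are about equally far along at the transition state. The blind forecast that the transition state would be late does not hold: the transition state is central.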